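Look at the bonds that have to change in `c1coc([C@@:3]2([N+:2](=[O:6])[O-:1])CCCCC[CH2:7]2)c1>>[O:6]=[N:2][OH:1].c1coc([C:3]2=[CH:7]CCCCC2)c1`: H7-O1 forms, while H7-C7 and C3-N2 break. You can read the rest off the drawing. C3 stands in a seven-membered ring and carries the nitro group and the furan ring, and C7 is its neighbour in that ring. H7 travels from C7 to O1 of the nitro group, the nitrogen leaves C3, and C7-C3 rises to a double bond in the ring of the product. As drawn, from left to right, this step is a five-centre loss of nitrous acid from a nitroalkane.

What do you want to know about this step? How high its barrier is, you will say. But what does that phrase mean? There is one saddle point, so which kind of energy do you quote for it? From which starting point do you count? Let us fix a convention. The level is ωB97M-V/def2-TZVP//B3LYP-D3(BJ)/def2-SVP in the gas phase, the energies are given in electronic energy and a barrier is counted from the reactant at its lowest located minimum, unless something else is named. On these terms the saddle point comes with a 38.4 kcal/mol barrier above the reactant at its lowest located minimum, in electronic energy at ωB97M-V/def2-TZVP//B3LYP-D3(BJ)/def2-SVP in the gas phase.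

Now go through the kinds of energy, one at a time. Zero-point energy is the vibrational energy that a molecule keeps even in its lowest state. With that term included, you get a 33.3 kcal/mol barrier above the reactant at its lowest located minimum, in electronic energy with zero-point energy at ωB97M-V/def2-TZVP//B3LYP-D3(BJ)/def2-SVP in the gas phase. Seen as a shift, going from electronic energy to electronic energy with zero-point energy at B3LYP-D3(BJ)/def2-SVP in the gas phase lowers the barrier, counted from the reactant at its lowest located minimum, by 5.1 kcal/mol. What about enthalpy? Here the calculation has a 33.6 kcal/mol barrier above the reactant at its lowest located minimum, in enthalpy at ωB97M-V/def2-TZVP//B3LYP-D3(BJ)/def2-SVP in the gas phase. And free energy? You now have a 33.0 kcal/mol barrier above the reactant at its lowest located minimum, in free energy (harmonic, 1 atm) at ωB97M-V/def2-TZVP//B3LYP-D3(BJ)/def2-SVP in the gas phase. Treat the low modes differently and you have a 33.0 kcal/mol barrier above the reactant at its lowest located minimum, in free energy (low modes after Grimme, 1 atm) at ωB97M-V/def2-TZVP//B3LYP-D3(BJ)/def2-SVP in the gas phase. Change the standard state as well, and the barrier you quote is a 33.0 kcal/mol barrier above the reactant at its lowest located minimum, in free energy (low modes after Grimme, 1 M) at ωB97M-V/def2-TZVP//B3LYP-D3(BJ)/def2-SVP in the gas phase.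

Where do you start the count? Every barrier so far starts at the reactant at its lowest located minimum. The path itself begins at a minimum of its own, the one at the reactant end, and from there the calculation has a 36.9 kcal/mol barrier above the minimum at the reactant end of the path, in electronic energy at ωB97M-V/def2-TZVP//B3LYP-D3(BJ)/def2-SVP in the gas phase.

Where does the step lead? It ends on the two products, nitrous acid and the ring with its new double bond. The step has a reaction energy of 7.5 kcal/mol between the minima at the two ends of the path, in electronic energy at ωB97M-V/def2-TZVP//B3LYP-D3(BJ)/def2-SVP in the gas phase. The step shows a reaction energy of 9.0 kcal/mol between the minima at the two ends of the path, in electronic energy at B3LYP-D3(BJ)/def2-SVP in the gas phase.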